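Picture what the forecaster had to work with: two drawn molecules, the list of bonds that change, and the kind of number wanted. It had no geometry, no energy and no orbital. You can put yourself in the same place. Here is the reaction with its labels: `c1ccc([CH:2]=[N+:6]=[N-:9])cc1.CC(=O)[C:7]#[CH:1]>>CC(=O)[C:7]1=[CH:1][N:9]=[N:6][C@@H:2]1c1ccccc1`. As for names, partner A is `[N-:9]=[N+:6]=[CH:2]c1ccccc1`, which bears C2, N6 and N9, and partner B is `[CH:1]#[C:7]C(C)=O`, which bears C1 and C7. Reading the drawing, C2-C7 forms and N9-C1 forms, so a ring of five atoms closes, made of C2, N6, N9, C1 and C7. The acetyl group stands on C7, the phenyl group on C2, and C1 is the end of the alkyne that carries a hydrogen.

How did the forecaster get from there to a barrier? The forecaster reasoned that both new bonds would be made in one transition state. It reasoned that the phenyl group on C2 should steady the diazo compound and so make the climb somewhat harder. The forecaster thought the acetyl group should make the alkyne a willing acceptor, which should ease the addition. In the forecaster's view the end of the alkyne most open to attack should be C1, whereas the path asked about joins C2 to C7. The forecaster judged that pairing to be the less natural one, so it expected some extra cost on top of an otherwise easy addition.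

And the geometry? The forecaster argued that the carbon end of the diazo group should be the better donor, so C2-C7 was expected to be the more developed bond and N9-C1 the longer contact. The forecaster assumed that the mismatch in pairing would keep this difference from being extreme. Both contacts were expected to stay long compared with finished single bonds, and the forecaster concluded that the transition state would be early.

Now to the calculation, geometry at the head of the list. What separates C2 and C7 at the saddle point? The optimised structure has a C2-C7 distance of 2.28 Å at the transition state. On this carbon-carbon contact, the forecast of 2.22 Å for C2-C7 came out 0.06 Å too short, which counts as a hit. Next look at the nitrogen end, where the same structure shows an N9-C1 distance of 2.18 Å. The forecast of 2.50 Å for N9-C1 came out 0.32 Å too long. For scale, the finished ring has a C2-C7 distance of 1.50 Å at the product end of the path and an N9-C1 distance of 1.43 Å.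

How far has the bonding come? A word on the measures: the charges are IAO charges and the bond orders are of Wiberg's kind, in the IAO basis, at B3LYP-D3(BJ)/def2-SVP. By these measures the bond order of N9-C1 at the transition state, 0.32, is larger than that of C2-C7, 0.26. Set against the product, C2-C7 has covered 26% of the way to its product bond order at the transition state, and N9-C1 has covered 28% of the way to its product bond order. As the calculation counts it, at the transition state, N9-C1 and C2-C7 are about equally far along, and the path runs in one stage. The forecast that C2-C7 would be the more developed bond and N9-C1 the longer contact does not hold. Where on the path does the saddle point lie, then? The blind forecast that the transition state would be early holds: the transition state is early.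

Which way does charge move between the two molecules? In the computed structure partner A has given up 0.14 e of charge at the transition state. The orbitals can be set beside this: the gap from the HOMO of partner A to the LUMO of partner B at B3LYP-D3(BJ)/def2-SVP, 3.8 eV, is smaller than the gap from the HOMO of partner B to the LUMO of partner A at B3LYP-D3(BJ)/def2-SVP, 5.7 eV.

That leaves the energy, and you need a convention for it: energies are given in electronic energy at B3LYP-D3(BJ)/def2-TZVP//B3LYP-D3(BJ)/def2-SVP in the gas phase, unless something else is named, and a barrier is counted from the separated molecules. What does it cost to bend each molecule into its shape at the saddle point? Here the 17.8 kcal/mol of electronic energy to distort partner A, the 8.2 kcal/mol of electronic energy to distort partner B and the electronic interaction energy of -20.0 kcal/mol between them add up to the barrier of 6.0 kcal/mol in electronic energy above the separated molecules at B3LYP-D3(BJ)/def2-SVP in the gas phase. The ring closure itself comes with a reaction energy in electronic energy between the separate, relaxed molecules of the two sides at B3LYP-D3(BJ)/def2-TZVP//B3LYP-D3(BJ)/def2-SVP in the gas phase that comes to -47.4 kcal/mol. How high is the climb at the several levels? You find that with the saddle point and the minima on both sides kept as optimised at B3LYP-D3(BJ)/def2-SVP, the barrier in electronic energy above the separated molecules in the gas phase comes to 6.0 kcal/mol at B3LYP-D3(BJ)/def2-SVP, 7.9 kcal/mol at M06-2X/6-31G(d), 11.3 kcal/mol at M06-2X/def2-TZVP, 7.1 kcal/mol at PBE0-D3(BJ)/def2-TZVP and 8.5 kcal/mol at B3LYP-D3(BJ)/def2-TZVP. Regarding the height, the blind forecast of 14.0 kcal/mol for the barrier in electronic energy above the separated molecules at B3LYP-D3(BJ)/def2-TZVP//B3LYP-D3(BJ)/def2-SVP in the gas phase came out 5.5 kcal/mol too high. On the same geometries the more reliable ωB97M-V/def2-TZVP gives this step a reaction energy of -56.0 kcal/mol.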